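The bonds to be made in `C[CH:2]=[C:3]=O.C[CH:1]=[C:4]=O>>C[C@H:2]1[C:3](=O)[C@H:1](C)[C:4]1=O` are C2-C4 and C3-C1. As drawn, from left to right, this step is a [2+2] cycloaddition of two ketenes to a cyclobutane-1,3-dione. The two reactants are one compound, `CC=C=O`, labelled apart as `C[CH:2]=[C:3]=O` and `C[CH:1]=[C:4]=O`. In one molecule, C2 carries a methyl group and a hydrogen and is doubly bonded to C3; C3 is the central carbon of the ketene unit, doubly bonded to C2 on one side and to oxygen on the other. In the other molecule, C1 and C4 take the same two roles: C1 carries a methyl group and a hydrogen, and C4 is doubly bonded to C1 and to oxygen. The pairing is crossed, with each new bond joining the methyl-bearing carbon of one molecule to the central carbon of the other: C2 to C4, and C1 to C3. Neither oxygen takes part in a new bond, and no bond is drawn as breaking. C2-C3 drops to a single bond, and C1-C4 drops to a single bond. The product, `C[C@H:2]1[C:3](=O)[C@H:1](C)[C:4]1=O`, holds a new four-membered carbon ring. In that ring C3 and C4 stand opposite each other as ketone carbons, each keeping its oxygen, and C1 and C2 stand opposite each other as the two drawn stereocentres, each bearing a methyl group and a hydrogen. Both barriers are electronic energies in the gas phase, counted from the separated molecules, on geometries from B3LYP-D3(BJ)/def2-SVP. This step's barrier is 19.8 kcal/mol at B3LYP/def2-SVP and 14.5 kcal/mol at B3LYP-D3(BJ)/def2-SVP: it moves by -5.3 kcal/mol. The 99 steps of its class computed alike show -6.1 kcal/mol in the median for that change, eight of ten between -8.0 kcal/mol and -4.8 kcal/mol: this step lies inside that span. In eight of ten or more of these steps the class's median, added to the barrier at B3LYP/def2-SVP, gave the barrier at B3LYP-D3(BJ)/def2-SVP to within 1.9 kcal/mol: on a next step of the class computed alike allow for that much. For this step the sum is 13.7 kcal/mol and the barrier at B3LYP-D3(BJ)/def2-SVP 14.5 kcal/mol: 0.8 kcal/mol apart, within the allowance; without the median added the miss is 5.3 kcal/mol; this step is one of the 99 steps counted.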